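`C=C/[CH:2]=[N+:1](/C)[O-:3].CO/[CH:5]=[CH:4]/C>>C=C[C@H:2]1[N:1](C)[O:3][C@@H:5](OC)[C@@H:4]1C`

`C=C/[CH:2]=[N+:1](/C)[O-:3].C/[CH:4]=[CH:5]/C(F)(F)F>>C=C[C@H:2]1[N:1](C)[O:3][C@@H:5](C(F)(F)F)[C@@H:4]1C`

One class holds both reactions shown: taken from left to right as drawn, either one is a 1,3-dipolar cycloaddition of a nitrone to an alkene.

The methoxy member and the trifluoromethyl member share one nitrone on the left-hand side: a chain of C2, N1 and O3, with a double bond C2-N1, a positive formal charge on N1 and a negative one on O3, a methyl group on N1 and a vinyl group on C2. Beside the nitrone stands, in each member, an alkene with the double bond C4-C5 and a methyl group on C4. The right-hand side of each member is one molecule, a five-membered ring of N1, C2, C4, C5 and O3, and it carries no formal charges. Two new bonds stand in that ring, C2-C4 and O3-C5, joining the two molecules of the left-hand side. C2-N1 drops to a single bond, and C4-C5 drops to a single bond. The one group that is changed is the group on C5: a methoxy group, bound through its oxygen, in the methoxy member, and a trifluoromethyl group, bound through its carbon, in the trifluoromethyl member. On both sides of each reaction that group stands directly on C5, an atom whose bonds change: on the left-hand side on an alkene carbon, and on the right-hand side on the ring carbon bonded to O3 and C4.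

For both members the reaction energy is taken between the separate, relaxed molecules of the two sides, right-hand side less left-hand side; the structures of reactants and products were optimised once, at B3LYP-D3(BJ)/def2-SVP, and both levels use them; only the level changes; the reaction energies stay electronic and in the gas phase; lower means more negative or less positive, and a lower member is named only where the two differ by more than 1.0 kcal/mol.

The reaction energies at B3LYP/def2-SVP are -21.4 kcal/mol (the methoxy member) and -16.8 kcal/mol (the trifluoromethyl member); the methoxy member's reaction energy is the lower of the two, by 4.6 kcal/mol.

At B3LYP-D3(BJ)/def2-SVP the reaction energy of the methoxy member is -28.4 kcal/mol and that of the trifluoromethyl member -24.7 kcal/mol: the methoxy member is lower in reaction energy by 3.7 kcal/mol.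

The difference, the trifluoromethyl member's reaction energy less the methoxy member's, is itself a reaction energy: that of a formal exchange, the trifluoromethyl member's reaction run forwards and the methoxy member's run backwards.

The step from B3LYP/def2-SVP to B3LYP-D3(BJ)/def2-SVP changes the reaction energy of the methoxy member by -7.0 kcal/mol and that of the trifluoromethyl member by -7.9 kcal/mol: the difference goes from +4.6 kcal/mol to +3.7 kcal/mol, a change of 0.9 kcal/mol.

For 542 counted pairs from 654 reactions of the class, this change of level shifts a reaction energy by 7.2 kcal/mol and the difference within a pair by 0.6 kcal/mol, median sizes; in eight pairs out of ten the difference changes by at most 1.2 kcal/mol; for the 382 pairs that can be ranked at B3LYP/def2-SVP, the ranking at B3LYP-D3(BJ)/def2-SVP is the same in 344, reversed in 2 and too close to call in 36; this pair is one of the pairs counted for the class.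

On a further pair from this class, take the difference at B3LYP-D3(BJ)/def2-SVP to be its value at B3LYP/def2-SVP: within 1.2 kcal/mol of that value eight times out of ten; of the 382 ranked pairs the ranking survives in 344; a difference changes by 0.6 kcal/mol in the median, a reaction energy on its own shifts by 7.2 kcal/mol: at least twice as much; the counts compare one setting with the other and give no verdict on either level.

In this pair the difference changes by 0.9 kcal/mol, within the rule's 1.2 kcal/mol; at B3LYP/def2-SVP as at B3LYP-D3(BJ)/def2-SVP, the lower reaction energy belongs to the methoxy member.

How often such an estimate holds was counted on some computed cases of the class; for further cases it may hold less often.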